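Let me start you where the forecaster started. It could see the two structures, the bonds that change, the level and the medium, and it could see no number from any calculation. Here is the reaction as it lay on the desk: `O/[N:4]=[CH:9]/O.C[CH:8]=[CH2:2]>>C[CH:8]1[N:4](O)[CH:9](O)[CH2:2]1`.

What does the drawing tell you? Partner A is `[CH2:2]=[CH:8]C`, which bears C2 and C8, and partner B is `O/[CH:9]=[N:4]/O`, which bears N4 and C9. Partner A carries a methyl group on C8 and a methylene end at C2. Partner B carries one hydroxyl group on N4 and another on C9. Two bonds form, C2-C9 and C8-N4. C8-C2 and C9-N4 each drop to a single bond. The product holds a four-membered ring, with C8, N4, C9 and C2 in turn around it.

How high should that climb be? The forecaster reasoned that closing two pi systems through four centres would be electronically disfavoured. It expected the two hydroxyl groups to soften that penalty a little. It thought that the hydroxyl group on N4 would make that nitrogen nucleophilic and that C9 would accept electrons from the alkene. The forecaster guessed a figure for the barrier on that reasoning.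

And the shape of the saddle point? The forecaster reasoned that the methyl group on C8 would stabilise positive charge at that carbon. It expected C9 to bond to C2 so that cationic character would build at C8, and N4 would then capture that carbon. The forecaster inferred that C2-C9 would be the shorter bond at the transition state and that C8-N4 would still be long. It reasoned that one forming bond would be well along and the other barely begun. It also reasoned that the alkene pi bond would be largely consumed and that the other pi bond would be only partly broken. The forecaster concluded that the transition state would be central.

Now turn to the calculation. The level is ωB97M-V/def2-TZVP//B3LYP-D3(BJ)/def2-SVP in the gas phase and the energies are given in electronic energy, unless something else is named; a barrier is counted from the complex of the two partners. It locates a transition state with a single imaginary frequency of 1127i cm-1. The path has a single stage.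

How high is the climb? Counted from the separated molecules, the calculation gives a barrier in electronic energy above the separated molecules at B3LYP-D3(BJ)/def2-SVP in the gas phase that comes to 62.2 kcal/mol. From the complex of the two partners you get a barrier in electronic energy above the complex of the two partners at ωB97M-V/def2-TZVP//B3LYP-D3(BJ)/def2-SVP in the gas phase that comes to 67.3 kcal/mol. The blind forecast of 40.0 kcal/mol for the barrier in electronic energy above the complex of the two partners at ωB97M-V/def2-TZVP//B3LYP-D3(BJ)/def2-SVP in the gas phase came out 27.3 kcal/mol too low.

What does it cost to bend each partner into shape? The electronic distortion energy of partner A at B3LYP-D3(BJ)/def2-SVP in the gas phase, 8.0 kcal/mol, is smaller than that of partner B, 30.9 kcal/mol. Next to those two figures stands an electronic interaction energy of 23.4 kcal/mol between the two distorted partners at the transition state at B3LYP-D3(BJ)/def2-SVP in the gas phase. For the whole step you have a reaction energy in electronic energy between the minima at the two ends of the path at ωB97M-V/def2-TZVP//B3LYP-D3(BJ)/def2-SVP in the gas phase that comes to -9.6 kcal/mol.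

Now the geometry. How long is the bond at the methylene end? The optimised structure has C2-C9 at 2.08 Å at the transition state. The forecast of 2.02 Å for C2-C9 came out 0.06 Å too short, which counts as a hit. At the methyl-bearing carbon the same structure shows C8-N4 at 2.14 Å. The forecast of 2.35 Å for C8-N4 came out 0.21 Å too long. For comparison, the closed ring has C2-C9 at 1.55 Å at the product end of the path and C8-N4 at 1.49 Å.

One definition comes next: by bond order is meant the Wiberg bond order in the IAO basis, by charge the IAO charge, at B3LYP-D3(BJ)/def2-SVP. What do the bonds look like in those terms? The new bonds show a C2-C9 bond order of 0.37 at the transition state and a C8-N4 bond order of 0.24. The drawn double bonds stand at a C8-C2 bond order of 1.28 and a C9-N4 bond order of 1.18. By this measure C9-N4 has less pi bonding left than the alkene, the reverse of what the forecaster expected. And the electrons? Partner A has given up 0.12 e of charge at the transition state, and partner B has taken up 0.12 e of charge at the transition state.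

How far along the path is this point? C2-C9 stands at 38% of its change in bond order at the transition state, and C8-N4 stands at 26% of its change in bond order. On average the two forming bonds stand at 32% of their change in bond order, and you can read off a synchronicity of 0.80 at the transition state. The blind forecast that the transition state would be central does not hold: the saddle point is early.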